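`C[C@@:9]1(C(F)(F)C(F)(F)F)[CH:1]=[CH:7][CH2:8]1>>C/[C:9](C(F)(F)C(F)(F)F)=[CH:1]\[CH:7]=[CH2:8]` is the pentafluoroethyl member, `CC(C)(C)O[C@:9]1(C)[CH:1]=[CH:7][CH2:8]1>>CC(C)(C)O/[C:9](C)=[CH:1]/[CH:7]=[CH2:8]` the tert-butoxy member. As drawn, from left to right, either reaction is an electrocyclic ring opening of a cyclobutene.

What stays the same: both reactants are built on a four-membered carbon ring with one double bond in it, and a methyl group sits on one of the saturated ring carbons. Going round the ring, for both members: C1 and C7 are the two alkene carbons, each with one hydrogen; C8 is a methylene; C9 links C8 back to C1 and holds the methyl group plus the varied group. The bond changes are the same in both members. C9-C8 breaks, and it is the one bond lost. In the same step C9-C1 rises to a double bond, C7-C8 rises to a double bond, and C1-C7 drops to a single bond. No bond forms between atoms that were unbonded in the reactant.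

The one group that is changed sits on C9. The pentafluoroethyl member has a pentafluoroethyl group there, joined through carbon; the tert-butoxy member has a tert-butoxy group, joined through oxygen. That puts the varied group directly on a reacting atom, one that loses its bond to C8 and gains a double bond to C1. Each product is an open-chain diene running C9, C1, C7, C8, with a methylene end at C8 and, at the other end, C9 holding the methyl group and the varied group.

Both members' barriers are counted from the reactant at its lowest located minimum; electronic energy and the level B3LYP-D3(BJ)/def2-SVP apply to every barrier here; gaps of 1.0 kcal/mol or less are left uncalled; the energies in both media rest on the geometries optimised in the gas phase. For the pentafluoroethyl member the barrier in the gas phase is 38.8 kcal/mol, for the tert-butoxy member it is 24.6 kcal/mol; the gap is 14.2 kcal/mol, and the lower barrier is the tert-butoxy member's. The pentafluoroethyl member comes to a barrier of 39.1 kcal/mol in a conductor-like polarizable continuum model of acetonitrile, the tert-butoxy member to one of 24.6 kcal/mol; the gap is 14.5 kcal/mol, and the lower barrier is the tert-butoxy member's. Between the gas phase and the conductor-like model of acetonitrile the two barriers move by +0.3 kcal/mol (the pentafluoroethyl member) and 0.0 kcal/mol (the tert-butoxy member): the gap (the tert-butoxy member's barrier less the pentafluoroethyl member's) goes from -14.2 kcal/mol to -14.5 kcal/mol and so moves by 0.3 kcal/mol. Taking the counted pairs of the class together, 177 pairs of 120 reactions, 0.2 kcal/mol is the median size of a barrier's move and 0.2 kcal/mol that of a gap's; eight of ten gaps move by 0.4 kcal/mol or less; counted over the 110 pairs whose gap is called in the gas phase: the same order in the conductor-like model of acetonitrile in 108, the other order in none, too close to call in 2; this pair is among those counted. When a further pair of the class is taken up, take the gap in the gas phase as the estimate of the gap in the conductor-like model of acetonitrile, usually to within 0.4 kcal/mol; a barrier's own median move, 0.2 kcal/mol, does not exceed a gap's 0.2 kcal/mol; none of these numbers says how accurate the continuum model is. This pair's gap moves by 0.3 kcal/mol, within the allowance of 0.4 kcal/mol; the pair's order holds: the tert-butoxy member has the lower barrier in the gas phase and in the conductor-like model of acetonitrile.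

How often such an estimate holds was counted on some computed cases of the class; for further cases it may hold less often.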